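How does this step run, `[CH2:3]=[S+:5][O-:4].C[C:7]#[C:8]CC#N>>C[C:7]1=[C:8](CC#N)[O:4][S:5][CH2:3]1`, and which of the two molecules supplies the electrons?

Let us begin with the frontier orbitals, and give the molecules their names for that purpose. Partner A is `[CH2:3]=[S+:5][O-:4]`, which bears C3, O4 and S5, and partner B is `C[C:7]#[C:8]CC#N`, which bears C7 and C8. On one side of the drawing stand the HOMO of partner A at -7.3 eV at B3LYP-D3(BJ)/def2-SVP and the LUMO of partner A at -2.3 eV at B3LYP-D3(BJ)/def2-SVP. On the other side stand the HOMO of partner B at -7.5 eV at B3LYP-D3(BJ)/def2-SVP and the LUMO of partner B at 0.3 eV at B3LYP-D3(BJ)/def2-SVP. Two pairings of a filled with an empty orbital are open here, so which one spans the narrower gap? The gap from the HOMO of partner A to the LUMO of partner B at B3LYP-D3(BJ)/def2-SVP, 7.6 eV, is larger than the gap from the HOMO of partner B to the LUMO of partner A at B3LYP-D3(BJ)/def2-SVP, 5.2 eV. Do electrons actually travel from partner B to partner A? That question waits for the transition state.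

Now read the drawing. C3 is a methylene end, doubly bonded to S5, and S5 carries O4. C7 and C8 are the two ends of a triple bond; C7 bears a methyl group, and C8 bears a methylene linked to the cyano group. C3-C7 forms and O4-C8 forms, and the drawn product holds a ring of five atoms: C3, S5, O4, C8 and C7. C3-S5 drops to a single bond and C7-C8 drops to a double bond. The step drawn here, read from left to right, is a 1,3-dipolar cycloaddition of a sulfine (a thiocarbonyl oxide) to an alkyne.

How long are the two forming bonds at the saddle point? The optimised structure has C3-C7 at 2.18 Å and O4-C8 at 2.23 Å at the transition state. The closed ring then has a C3-C7 distance of 1.52 Å at the product end of the path and an O4-C8 distance of 1.36 Å.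

For the next question we need a scale: charges are IAO charges and bond orders are Wiberg bond orders in the IAO basis, at B3LYP-D3(BJ)/def2-SVP. How far has each forming bond come? C3-C7 stands at 35% of its change in bond order at the transition state, and O4-C8 stands at 24% of its change in bond order. What of the bonds in the reactants? The saddle point carries a C3-S5 bond order of 1.38 at the transition state, a C7-C8 bond order of 2.43 and an S5-O4 bond order of 1.17. Where does that place this point between the two ends? This is an early transition state, and the path has a single stage.

Back to the electrons, then. Partner B has given up 0.06 e of charge at the transition state, and partner A has taken up 0.06 e of charge at the transition state.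

Now the energies. Unless the sentence names something else, read every energy as electronic energy at ωB97M-V/def2-TZVP on geometries from B3LYP-D3(BJ)/def2-SVP in the gas phase and every barrier as measured from the separated molecules. How high is the climb? The calculation gives a barrier of 21.5 kcal/mol at ωB97M-V/def2-TZVP//B3LYP-D3(BJ)/def2-SVP in the gas phase, in electronic energy, above the separated molecules. What does it cost to bend each partner into shape? The electronic distortion energy of partner A at B3LYP-D3(BJ)/def2-SVP in the gas phase, 12.4 kcal/mol, is larger than that of partner B, 11.0 kcal/mol. How do those costs combine with the attraction between the bent partners? The 12.4 kcal/mol of electronic energy to distort partner A, the 11.0 kcal/mol of electronic energy to distort partner B and the electronic interaction energy of -12.1 kcal/mol between them add up to the barrier of 11.3 kcal/mol in electronic energy above the separated molecules at B3LYP-D3(BJ)/def2-SVP in the gas phase.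

Where does the step end? The drawn product closes the path with a -51.4 kcal/mol reaction energy at ωB97M-V/def2-TZVP//B3LYP-D3(BJ)/def2-SVP in the gas phase, in electronic energy, between the separate, relaxed molecules of the two sides.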